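Two bonds have to be made in `C1CC([c:3]2[n:10][n:1][cH:5][n:7][n:11]2)C1.C[CH:9]=[CH2:6]>>C[C@@H:9]1[C@:3]2(C3CCC3)[N:10]=[N:1][C@@H:5]([N:7]=[N:11]2)[CH2:6]1`: C5-C6 and C3-C9. Does anything have to break? Look at the drawing and you find that no bond breaks outright. On the left, C3 carries the cyclobutyl group and C5 its hydrogen, and both belong to a six-membered ring with four nitrogens: N10, N1, N7 and N11. In the alkene, C6 is the methylene end and C9 bears the methyl group. Now go round the ring. N1-N10 rises to a double bond, and so does N7-N11. C5-N7, N11-C3, C5-N1 and N10-C3 each drop to a single bond, and C6-C9 drops to a single bond as well. What does the product look like? C3 and C5 are joined by three bridges of two atoms each: N10 and N1, N11 and N7, C9 and C6. As drawn, from left to right, this step is a Diels-Alder reaction of an azine with an alkene or allene.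

The saddle point and the minima on both sides were optimised at B3LYP-D3(BJ)/def2-SVP, and every other level you meet here is a single point on those structures. So two questions are open. How high is the barrier at each level? And how far does the number differ from level to level? The setting, unless another is named: electronic energy, B3LYP-D3(BJ)/def2-SVP, the gas phase, with a barrier measured from the separated molecules.

Take the shifts first. What does B3LYP/6-31G(d) do to the barrier? In electronic energy in the gas phase, the change from B3LYP-D3(BJ)/def2-SVP to B3LYP/6-31G(d)//B3LYP-D3(BJ)/def2-SVP raises the barrier, counted from the separated molecules, by 9.6 kcal/mol. Keep that basis set and ask the same of M06-2X/6-31G(d). In electronic energy in the gas phase, the change from B3LYP-D3(BJ)/def2-SVP to M06-2X/6-31G(d)//B3LYP-D3(BJ)/def2-SVP moves the barrier, counted from the separated molecules, by 0.3 kcal/mol: the two values count as about the same. And ωB97M-V/def2-TZVP? In electronic energy in the gas phase, the change from B3LYP-D3(BJ)/def2-SVP to ωB97M-V/def2-TZVP//B3LYP-D3(BJ)/def2-SVP raises the barrier, counted from the separated molecules, by 4.0 kcal/mol. What about ωB97X-D/def2-SVP, which shares its basis set with the level of the optimisation? In electronic energy in the gas phase, the change from B3LYP-D3(BJ)/def2-SVP to ωB97X-D/def2-SVP//B3LYP-D3(BJ)/def2-SVP raises the barrier, counted from the separated molecules, by 2.6 kcal/mol.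

How high is the barrier itself, level by level? One set of structures, the saddle point and the minima on both sides as optimised at B3LYP-D3(BJ)/def2-SVP, gives a barrier in electronic energy above the separated molecules in the gas phase of 8.8 kcal/mol at B3LYP-D3(BJ)/def2-SVP, 18.4 kcal/mol at B3LYP/6-31G(d), 8.5 kcal/mol at M06-2X/6-31G(d), 12.8 kcal/mol at ωB97M-V/def2-TZVP and 11.4 kcal/mol at ωB97X-D/def2-SVP.

Now the two ends of the step. How far apart do the two sides lie? You start with a reaction energy that comes to -22.7 kcal/mol between the separate, relaxed molecules of the two sides, in electronic energy at B3LYP-D3(BJ)/def2-SVP in the gas phase. Next in the same order you read a reaction energy that comes to -14.2 kcal/mol between the separate, relaxed molecules of the two sides, in electronic energy at B3LYP/6-31G(d)//B3LYP-D3(BJ)/def2-SVP in the gas phase. Then comes a reaction energy that comes to -29.3 kcal/mol between the separate, relaxed molecules of the two sides, in electronic energy at M06-2X/6-31G(d)//B3LYP-D3(BJ)/def2-SVP in the gas phase. After it stands a reaction energy that comes to -26.2 kcal/mol between the separate, relaxed molecules of the two sides, in electronic energy at ωB97M-V/def2-TZVP//B3LYP-D3(BJ)/def2-SVP in the gas phase. The last of the five is a reaction energy that comes to -28.4 kcal/mol between the separate, relaxed molecules of the two sides, in electronic energy at ωB97X-D/def2-SVP//B3LYP-D3(BJ)/def2-SVP in the gas phase.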